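On seeing `[CH2:4]=[N:6][C:3](N)=[C:7](N)N` drawn next to `N[C:3]1=[N:6][CH2:4][C:7]1(N)N`, the forecaster thought at once of a conjugated chain of four atoms folding up into a small ring, the nitrogen version of the closure that turns a diene into a cyclobutene. The drawn structures show what has to happen. C7, the carbon that carries two amino groups, is joined to the methylene carbon C4, and C7-C4 forms as the one new bond. C3-C7 drops to a single bond. C3-N6 rises to a double bond. C4-N6 drops to a single bond. The product is a ring of four atoms, with the third amino group still on C3.

The forecaster reasoned that C7 should behave as a nucleophilic carbon and that C4 should be its electrophilic partner, which is probably the wrong way round, since the two amino groups on C7 push electron density towards C3 and C4. It reasoned that a bond made between ends of matched polarity should cost less than the same closure in a plain hydrocarbon. Against this, the forecaster argued that building the small ring would carry a price and that the chain would give up its conjugation. It thought that the two amino groups on C7 would no longer be conjugated once that carbon is saturated. From this balance the forecaster expected a barrier of the kind one meets in closures of this type. The new bond was expected to be still long at the top of the climb, since the forecaster pictured the bond making and the twisting of the chain ends as going on side by side. As to how far along the saddle point would sit, the guess was a central one.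

Now to the calculation, starting with geometry. The reacting atoms C7, C3, N6 and C4 make up the ring of four atoms at the saddle point, and the path has a single stage. The optimised saddle point has C7-C4 at 2.22 Å at the transition state, against C7-C4 at 1.57 Å at the product end of the path. For this distance, the blind forecast of 2.12 Å for C7-C4 at the transition state is 0.10 Å shorter than the calculated value and counts as a hit.

The next question is how much bonding has been moved around at that point. A word on terms: by bond order is meant the Wiberg bond order in the IAO basis, by charge the IAO charge, at B3LYP-D3(BJ)/def2-SVP. Across the closing gap the calculation finds C7-C4 with a bond order of 0.47 at the transition state. The old double bond of the chain appears as C3-C7 with a bond order of 1.11, and its neighbour as C3-N6 with a bond order of 1.52. The former imine bond is C4-N6 with a bond order of 1.29. Put as progress, C7-C4 stands at 45% of its change in bond order. The blind forecast that the transition state would be central holds: this is a central transition state.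

The charges on the two carbons that join can be followed along the way. C7 starts with a charge of 0.23 e on C7 at the reactant end of the path and has a charge of 0.16 e on C7 at the transition state. C4 starts with a charge of -0.19 e on C4 at the reactant end of the path and has a charge of -0.23 e on C4 at the transition state.

What remains is the energy. The convention comes before the values: the level is ωB97M-V/def2-TZVP//B3LYP-D3(BJ)/def2-SVP in the gas phase and the energies are given in electronic energy, unless something else is named; a barrier is counted from the minimum at the reactant end of the path. From one end of the path to the other, the ring closure comes with a -6.9 kcal/mol reaction energy in electronic energy between the minima at the two ends of the path at ωB97M-V/def2-TZVP//B3LYP-D3(BJ)/def2-SVP in the gas phase. For the climb itself, on the same geometries throughout, two of the three methods are quoted ahead of the reference one. One of them yields a barrier in electronic energy above the minimum at the reactant end of the path at B3LYP-D3(BJ)/def2-SVP in the gas phase that comes to 34.6 kcal/mol. Another yields a barrier in electronic energy above the minimum at the reactant end of the path at M06-2X/def2-TZVP//B3LYP-D3(BJ)/def2-SVP in the gas phase that comes to 33.6 kcal/mol. The reference method has a barrier in electronic energy above the minimum at the reactant end of the path at ωB97M-V/def2-TZVP//B3LYP-D3(BJ)/def2-SVP in the gas phase that comes to 31.8 kcal/mol. On the height of the climb, the blind forecast of 33.0 kcal/mol for the barrier in electronic energy above the minimum at the reactant end of the path at ωB97M-V/def2-TZVP//B3LYP-D3(BJ)/def2-SVP in the gas phase lies 1.2 kcal/mol over the calculated value and counts as a hit.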